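Start with the groups that sit on the reacting atoms, and keep the drawing in front of you: `O=C(C(F)(F)F)[C:2]#[N+:6][S-:8].CC[C:4]#[C:3]C(=O)OC>>CC[c:4]1[s:8][n:6][c:2](C(=O)C(F)(F)F)[c:3]1C(=O)OC`. The step drawn here, read from left to right, is a 1,3-dipolar cycloaddition of a nitrile sulfide to an alkyne.

Which molecule is which? On the left stands the nitrile sulfide `O=C([C:2]#[N+:6][S-:8])C(F)(F)F`, a chain of three atoms, C2, N6 and S8, with a triple bond between C2 and N6, a formal positive charge on N6 and a formal negative charge on S8. What does C2 carry? It carries a trifluoroacetyl group, joined through its carbonyl carbon. The partner is the alkyne `CC[C:4]#[C:3]C(=O)OC`, whose triple bond joins C3 and C4. C3 carries a methyl ester group, joined through the ester's carbonyl carbon, and C4 carries an ethyl group. Neither alkyne carbon bears a hydrogen.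

Now, which new bonds are needed? Two form: C2-C3 joins the nitrile carbon to the alkyne carbon with the ester group, and S8-C4 joins the sulfur to the alkyne carbon with the ethyl group. What comes out is `CC[c:4]1[s:8][n:6][c:2](C(=O)C(F)(F)F)[c:3]1C(=O)OC`, a five-membered ring made of C2, C3, C4, S8 and N6, and this product carries no formal charges. C2-N6 and C3-C4, each drawn as a triple bond on the left, are drawn as ring bonds on the right.

A solvent model enters by single points alone, on the geometries optimised in the gas phase; barriers are heights above the separated molecules; one level serves throughout, B3LYP-D3(BJ)/def2-SVP, and the energies are electronic. This step has a barrier of 2.3 kcal/mol in the gas phase and one of 4.2 kcal/mol in a conductor-like polarizable continuum model of acetonitrile; that makes a shift of +1.9 kcal/mol. Among the steps counted for the class, 413 in all, the shift of the barrier has +2.5 kcal/mol as its median and +1.9 kcal/mol to +3.8 kcal/mol as the span of eight in ten; this step belongs to those counted and lies at the lower edge of that span. For a further step that belongs to this class, to get the barrier in the conductor-like model of acetonitrile, add 2.5 kcal/mol to the one in the gas phase, the margin being 1.3 kcal/mol, the farthest that the span runs from its median; the margin takes up the spread of the shift: how near a continuum model comes to a real solvent is another matter; more than half of the median shift is margin here (1.3 kcal/mol of 2.5 kcal/mol): the direction carries to a further step, the size much less so. With this step's own numbers the rule reads 2.3 kcal/mol plus 2.5 kcal/mol, or 4.8 kcal/mol; the barrier computed in the conductor-like model of acetonitrile is 4.2 kcal/mol, so that 0.6 kcal/mol lies between the two, inside the margin; had nothing been added, 1.9 kcal/mol would lie between the two.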